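Start with what the forecaster had in front of it: the drawn structures, the two bonds that change, and the question asked. What did it lack? Every number of the calculation: it saw no energy and no length. Here is the step as you would see it on the board: `c1(c[c:9]([Cl:6])c2c(cccc2)n1)CN1CCC(CC1)C[C@@H]1C(=O)c2c(C1)cc(OC)c(OC)c2.C[S-:5]>>c1c2c(nc(c[c:9]2[S:5]C)CN2CCC(CC2)C[C@@H]2C(=O)c3c(C2)cc(OC)c(OC)c3)ccc1.[Cl-:6]`

As drawn, the step is an attack of an anion on an aromatic carbon that carries a halogen.

Read the labels with me. On the left C9 bears Cl6, and S5 is the sulfur of the methanethiolate. On the right C9 bears S5, and Cl6 stands alone as chloride. So C9-S5 forms and C9-Cl6 breaks.

What would you reason from that alone? The forecaster expected negative charge in the ring to flow onto the ring nitrogen, with C9 para-like to it. The forecaster reasoned that the fused benzo ring would help spread that charge. It judged this help weaker than a nitro group would give. The forecaster thought chloride a good leaving group. The forecaster thought sulfur a soft, fairly stabilised anion, less aggressive than an alkoxide.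

What would that mean for the geometry? The forecaster pictured a fairly balanced transition state; the carbon-chlorine bond should be stretched there, and the forming carbon-sulfur bond should stand longer than in the product.

And for the height of the climb? The forecaster reasoned that the barrier would have to pay for disrupting the ring and for the anion giving up its localised charge. It also thought that the partners would be well bound beforehand, and that this should add to the barrier.

Now to the calculation: barriers count from the complex of the two partners, as gas-phase free energy (Grimme's treatment of low modes, at 298 K and 1 atm). OrbMol v2 (a neural network potential) gave the energies and coordinates.

Take the overall balance of the step: the calculation arrives at a reaction energy that comes to -28.8 kcal/mol between the path's two minima, with the products still together as one complex. How high is the climb? You get a barrier of 12.8 kcal/mol. The blind forecast of 18.0 kcal/mol for the barrier lay 5.2 kcal/mol too high. Only one starting conformer and arrangement of the partners was followed.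

Now look at the two bonds themselves. GFN2-xTB provided both the charges and the Wiberg bond orders.

Begin with the bond to sulfur. The optimised structures have a C9-S5 separation of 1.77 Å at the product end of the path and C9-S5 at 2.29 Å at the saddle point. The forecast of 2.15 Å for C9-S5 turned out 0.14 Å too short. And its bond order? The saddle point shows a C9-S5 bond order of 0.43.

What about the bond to chlorine? The saddle point shows a C9-Cl6 bond order of 0.90. For its lengths, you have C9-Cl6 measuring 1.73 Å at the path's reactant end and C9-Cl6 at 1.79 Å in the transition structure. The forecast of 2.10 Å for C9-Cl6 was 0.31 Å too long. The potential imitates ωB97M-V in def2-TZVPD. The energy of the saddle point was lowered by three tenths of a kcal/mol, to match DFT on steps of this kind.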